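Pair of cycloadditions, one group changed. As drawn, for the oxazol-2-yl member: `CC(=O)[N-:3][N+:9](C)=[CH2:6].c1coc(C[C:7]#[CH:8])n1>>CC(=O)[N:3]1[N:9](C)[CH2:6][C:7](Cc2ncco2)=[CH:8]1`. On the first partner, `CC(=O)[N-:3][N+:9](C)=[CH2:6]`, N3 carries the acetyl group, N9 carries a methyl group and is bonded to N3, and C6 is a bare methylene end. On the alkyne, C8 carries its hydrogen and C7 carries a methylene group. That methylene carries the varied group: the oxazol-2-yl ring here, a trifluoromethyl group in the other partner, `[CH:8]#[C:7]CC(F)(F)F`. The varied group stands on no reacting atom, and one saturated carbon separates it from C7. C6-C7 forms, N3-C8 forms, C6-N9 drops to a single bond, and C7-C8 drops to a double bond. The product has a five-membered ring.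

The forecaster reasoned that neither group could conjugate with the triple bond across the methylene. It reasoned that the trifluoromethyl group would pull density from C7 and C8 and lower the alkyne's empty orbital. The oxazol-2-yl ring was thought to withdraw as well, with a pull weaker than that of three fluorines. The forecaster reasoned that the saturated carbon would limit the gap, and it expected the trifluoromethyl member to have the lower barrier.

Here the level is ωB97M-V/def2-TZVP//B3LYP-D3(BJ)/def2-SVP in the gas phase, energies are told in electronic energy and a barrier is measured from the separated molecules, save where something else is named. The blind forecast that the trifluoromethyl member would have the lower barrier does not hold: the barrier in electronic energy above the separated molecules at ωB97M-V/def2-TZVP//B3LYP-D3(BJ)/def2-SVP in the gas phase for the trifluoromethyl member, 12.5 kcal/mol, is higher than that for the oxazol-2-yl member, 11.1 kcal/mol. From one member to the other, the barrier in electronic energy above the separated molecules at ωB97M-V/def2-TZVP//B3LYP-D3(BJ)/def2-SVP in the gas phase of the oxazol-2-yl member lies 1.4 kcal/mol below that of the trifluoromethyl member. On the size of that gap, the blind forecast of 1.5 kcal/mol for the gap by which the trifluoromethyl member would lie below the other, both barriers taken in electronic energy above the separated molecules at ωB97M-V/def2-TZVP//B3LYP-D3(BJ)/def2-SVP in the gas phase, came out 2.9 kcal/mol too large.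

Now the two transition states. By bond order is meant the Wiberg bond order in the IAO basis, by charge the IAO charge, at B3LYP-D3(BJ)/def2-SVP. The varied group hangs off the methylene on C7. The bond to look at is C6-C7, and then N3-C8. In the calculation, C6-C7 and N3-C8 are about equally far along at the transition state of the trifluoromethyl member. As for the place on the path, the transition state is early in both members. Setting the two saddle points side by side, the two members are about the same in the mean share of their change in bond order that the two forming bonds have made, the charge on C6, the charge on N3, the charge on C7, the charge on C8 and the synchronicity, all at the transition state.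

Next, where the step ends, with the ring closed. Here the reaction energy in electronic energy between the separate, relaxed molecules of the two sides at ωB97M-V/def2-TZVP//B3LYP-D3(BJ)/def2-SVP in the gas phase for the trifluoromethyl member, -62.4 kcal/mol, is higher than that for the oxazol-2-yl member, -65.2 kcal/mol. Finally, the barrier in electronic energy above the separated molecules at B3LYP-D3(BJ)/def2-SVP in the gas phase for the oxazol-2-yl member, 5.3 kcal/mol, is lower than that for the trifluoromethyl member, 6.6 kcal/mol.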